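`c1ccc([N+:2](=[CH2:8])[O-:3])cc1.FC(F)[C:4]#[CH:1]`

Notes on the series, starting from the drawn groups. Each member has a methylene end C8 double-bonded to N2, which bears a formal plus charge and carries O3 with a formal minus charge. The partner is the same alkyne throughout, `[CH:1]#[C:4]C(F)F`: C4 holds the difluoromethyl group and C1 is the terminal carbon with its hydrogen. The phenyl case as drawn is `c1ccc([N+:2](=[CH2:8])[O-:3])cc1.FC(F)[C:4]#[CH:1]>>FC(F)[C:4]1=[CH:1][O:3][N:2](c2ccccc2)[CH2:8]1`.

Two bonds form in every member, C8-C4 and O3-C1. The product ring holds five atoms: N2, C8, C4, C1 and O3. On the way C8-N2 drops to a single bond, and C4-C1 ends up as a double bond inside that ring.

The group that varies sits on N2, and none of its own bonds is drawn as changing. The four partners are `[CH2:8]=[N+:2]([O-:3])c1ccccc1`, `[CH2:8]=[N+:2]([O-:3])CC(=O)OC`, `[CH2:8]=[N+:2]([O-:3])CC` and `[CH2:8]=[N+:2]([O-:3])C1CC1`. Grouping them as drawn: the phenyl group puts a ring of six carbons straight onto N2. The (methoxycarbonyl)methyl group puts a methylene on N2, with the ester one carbon away. The ethyl and cyclopropyl groups are saturated carbon groups, the second with a ring of three carbons.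

Now for what the structures alone suggested to the forecaster. The forecaster reasoned that the difluoromethyl group would pull electron density out of the triple bond, and it thought that the height of the filled frontier orbital of the nitrone would govern the barrier. The forecaster reasoned that the ethyl group would raise that orbital with no conjugation to give up, and it expected that this member would have the lowest barrier. The forecaster thought that the bent bonds of the cyclopropyl group would conjugate weakly with the nitrogen-carbon double bond, and it expected that this member would come just above ethyl. The forecaster reasoned that the ester would lower the orbital by inductive withdrawal, and it expected that the (methoxycarbonyl)methyl member would come next. The forecaster argued that the phenyl group would stabilise the reactant by delocalisation and that this would be lost as nitrogen pyramidalised. It expected that the phenyl member would have the highest barrier.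

Now the energies. What follows is electronic energy at ωB97M-V/def2-TZVP on geometries from B3LYP-D3(BJ)/def2-SVP in the gas phase, with each barrier counted from the separated molecules, wherever nothing else is named. The blind forecast that the barriers would rise in the order the ethyl member, the cyclopropyl member, the (methoxycarbonyl)methyl member and the phenyl member does not hold: in rising order of the barrier in electronic energy above the separated molecules at ωB97M-V/def2-TZVP//B3LYP-D3(BJ)/def2-SVP in the gas phase: the phenyl member, 6.7 kcal/mol, and the (methoxycarbonyl)methyl member, 7.5 kcal/mol, about the same; the ethyl member, 9.1 kcal/mol, and the cyclopropyl member, 9.7 kcal/mol, about the same. The calculation has a range of 3.0 kcal/mol between the lowest and the highest value of the barrier in electronic energy above the separated molecules at ωB97M-V/def2-TZVP//B3LYP-D3(BJ)/def2-SVP in the gas phase in the series.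

Now the reaction energies. In rising order of the reaction energy in electronic energy between the separate, relaxed molecules of the two sides at ωB97M-V/def2-TZVP//B3LYP-D3(BJ)/def2-SVP in the gas phase: the (methoxycarbonyl)methyl member, -59.2 kcal/mol, and the phenyl member, -58.9 kcal/mol, about the same; the cyclopropyl member, -57.1 kcal/mol; the ethyl member, -55.8 kcal/mol. Does the reaction energy go along with the barrier here? Among the four members, in every pair that differs in both, the lower barrier in electronic energy above the separated molecules at ωB97M-V/def2-TZVP//B3LYP-D3(BJ)/def2-SVP in the gas phase goes with the lower reaction energy between the separate, relaxed molecules of the two sides.

The saddle points come next. By bond order is meant the Wiberg bond order in the IAO basis, by charge the IAO charge, at B3LYP-D3(BJ)/def2-SVP. The optimised structures have C8-C4 at 2.26 Å and O3-C1 at 2.12 Å at the transition state of the phenyl member, and C8-C4 at 2.27 Å and O3-C1 at 2.10 Å at the transition state of the (methoxycarbonyl)methyl member. For the two saturated groups the geometry has C8-C4 at 2.23 Å and O3-C1 at 2.06 Å at the transition state of the ethyl member, and C8-C4 at 2.20 Å and O3-C1 at 2.08 Å at the transition state of the cyclopropyl member. Does the C8-C4 distance at the transition state go along with the barrier? Among the four members, in every pair that differs in both, the lower barrier in electronic energy above the separated molecules at ωB97M-V/def2-TZVP//B3LYP-D3(BJ)/def2-SVP in the gas phase goes with the longer C8-C4 distance at the transition state; in one further pair the barrier differs though that distance does not. And the O3-C1 distance at the transition state? Among the four members, in every pair that differs in both, the lower barrier in electronic energy above the separated molecules at ωB97M-V/def2-TZVP//B3LYP-D3(BJ)/def2-SVP in the gas phase goes with the longer O3-C1 distance at the transition state; in one further pair the barrier differs though that distance does not.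

On to the place of the saddle point along the path. The transition state is early in all four members. For the two bonds that form, C8-C4 and O3-C1 are about equally far along at the transition state of the phenyl member. Likewise C8-C4 and O3-C1 are about equally far along at the transition state of the ethyl member.

One last look, at the oxygen that attacks C1. In the calculation O3 carries -0.43 e on O3 at the transition state of the phenyl member, and -0.41 e on O3 at the transition state of the ethyl member.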